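`N#C[c:2]1[cH:7][cH:9]o[cH:3]1.C[N:8]=[O:6]>>C[N:8]1[C@H:9]2O[C@H:3]([C:2](C#N)=[CH:7]2)[O:6]1`

`Br[c:2]1[cH:7][cH:9]o[cH:3]1.C[N:8]=[O:6]>>C[N:8]1[C@@H:9]2O[C@@H:3]([C:2](Br)=[CH:7]2)[O:6]1`

As drawn, from left to right, either reaction is a hetero-Diels-Alder reaction of a diene with a heterodienophile.

The single change between the two structures stands on C2 of the furan ring: the cyano member carries a cyano group there, the bromo member a bromine atom. The rest of the drawing is common to both members. The five-membered ring runs from C2 through C7, C9 and the ring oxygen to C3 and back to C2, with C3 and C9 as the two carbons bonded to that oxygen. The partner in each member is nitrosomethane, a methyl group on N8, with N8 double-bonded to O6. Two bonds form, C9-N8 and C3-O6, and no atoms part company. C2-C3 and C9-C7 each drop to a single bond, C7-C2 rises to a double bond, and N8-O6 drops to a single bond. The changed group sits on C2, which gains no new partner; C2 is next to C3, an atom that gains a bond. Each product is a bridged bicycle with C3 and C9 as bridgeheads, linked by the ring oxygen, by the N8-O6 unit and by the C2-C7 double bond, with the methyl group on N8 and the changed group still on C2.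

The level and the medium stay the same throughout: B3LYP-D3(BJ)/def2-SVP, in the gas phase; two barriers that lie 1.0 kcal/mol or less apart count as too close to call; each structure is optimised at B3LYP-D3(BJ)/def2-SVP, and the harmonic frequencies are computed on it at the same level; a barrier means, for both members, the height above the separated molecules; to get the zero-point-corrected energy, the harmonic vibrations' zero-point energy is added to the electronic energy.

In electronic energy the barrier is 15.6 kcal/mol for the cyano member and 14.4 kcal/mol for the bromo member, a gap of 1.2 kcal/mol with the bromo member as the lower.

The cyano member comes to a barrier of 17.8 kcal/mol in the zero-point-corrected energy, the bromo member to one of 16.6 kcal/mol: the two lie 1.2 kcal/mol apart, and the bromo member has the lower barrier.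

With the change of the kind of energy the cyano member's barrier moves by +2.2 kcal/mol and the bromo member's by +2.2 kcal/mol; the gap, the bromo member's barrier less the cyano member's, stays at -1.2 kcal/mol: unchanged to the tenth.

Taking the counted pairs of the class together, 509 pairs of 516 reactions, a single barrier moves by a median of 2.1 kcal/mol, the gap of a pair by a median of 0.2 kcal/mol, signs left aside; eight of ten gaps stay within 0.4 kcal/mol; counted over the 357 pairs whose gap is called in electronic energy: the same order in the zero-point-corrected energy in 344, the other order in none, too close to call in 13; the count takes in this pair too.

If a further pair of this class is in question, take the gap in electronic energy as the estimate of the gap in the zero-point-corrected energy, usually to within 0.4 kcal/mol; against a gap's 0.2 kcal/mol, a barrier's own median move is 2.1 kcal/mol: twice as much or more; none of these numbers says how accurate the harmonic treatment is.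

The gap of this pair moves by 0.0 kcal/mol, which lies within the 0.4 kcal/mol that covers eight cases of ten; the order of the two holds, with the bromo member the lower in electronic energy as in the zero-point-corrected energy.

How often such an estimate holds was counted on some computed cases of the class; for further cases it may hold less often.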